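As drawn, the reactant `CO[C:8]([O:2][CH2:4][C:1](COC(C)=O)=[CH2:9])=[CH2:3]` carries a methoxy group on C8, the carbon that is double-bonded to the methylene C3 and single-bonded to O2. O2 is joined to the methylene C4, and C4 to C1, which holds the terminal methylene C9 and an acetoxymethyl group. The atoms C3, C8, O2, C4, C1 and C9 thus form an unbroken chain with a double bond at either end. In the product `CO[C:8](=[O:2])[CH2:3][CH2:9][C:1](COC(C)=O)=[CH2:4]` C3-C9 is a new bond and O2-C4 is lost. C8-O2 rises to a double bond, and C4-C1 rises to a double bond. C3-C8 drops to a single bond, and C1-C9 drops to a single bond. No atom leaves or enters. At the saddle point the reacting atoms form a ring of six atoms in a chair.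

The forecaster reasoned that the methoxy oxygen would push electron density onto C3 and steady positive character growing at C8. It therefore expected a climb below that of a plain allyl vinyl ether. The acetoxymethyl group on C1 was mistakenly thought to be remote from the reacting bonds, though it sits directly on a reacting double bond, and was expected to change the electronics only slightly. The forecaster assumed that the flexible reactant would rest in a conformer more relaxed than the one poised to react, which would add somewhat to the climb. For the energy of the reaction, the forecaster argued that an enol-ether double bond and an allylic carbon-oxygen bond would be traded for an ester carbonyl and a carbon-carbon bond. It expected a strongly negative value, beyond that of an aldehyde-forming rearrangement.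

A convention comes before any energy: energies are given in electronic energy at ωB97M-V/def2-TZVP//B3LYP-D3(BJ)/def2-SVP in the gas phase, unless something else is named, and a barrier is counted from the reactant at its lowest located minimum. For this saddle point the calculation gives a barrier in electronic energy above the reactant at its lowest located minimum at ωB97M-V/def2-TZVP//B3LYP-D3(BJ)/def2-SVP in the gas phase that comes to 23.9 kcal/mol. The blind forecast of 24.0 kcal/mol for the barrier in electronic energy above the reactant at its lowest located minimum at ωB97M-V/def2-TZVP//B3LYP-D3(BJ)/def2-SVP in the gas phase was 0.1 kcal/mol too high, which counts as a hit. The two sides of the step are separated by a reaction energy in electronic energy between the separate, relaxed molecules of the two sides at ωB97M-V/def2-TZVP//B3LYP-D3(BJ)/def2-SVP in the gas phase that comes to -37.4 kcal/mol. On that quantity, the blind forecast of -27.0 kcal/mol for the reaction energy in electronic energy between the separate, relaxed molecules of the two sides at ωB97M-V/def2-TZVP//B3LYP-D3(BJ)/def2-SVP in the gas phase was 10.4 kcal/mol too high.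

The same stationary points can be evaluated with other functionals and basis sets: on the geometries optimised at B3LYP-D3(BJ)/def2-SVP, the saddle point's and those of the minima on both sides, the barrier in electronic energy above the reactant at its lowest located minimum in the gas phase comes to 18.9 kcal/mol at B3LYP-D3(BJ)/def2-SVP, 18.0 kcal/mol at B3LYP-D3(BJ)/def2-TZVP, 21.4 kcal/mol at PBE0-D3(BJ)/def2-SVP, 24.3 kcal/mol at ωB97X-D/def2-TZVP and 23.9 kcal/mol at ωB97M-V/def2-TZVP. Taking the geometry's own level as reference, set against B3LYP-D3(BJ)/def2-SVP, B3LYP-D3(BJ)/def2-TZVP//B3LYP-D3(BJ)/def2-SVP moves the barrier, counted from the reactant at its lowest located minimum, by 1.0 kcal/mol, which counts as about the same, both in electronic energy in the gas phase. With another functional in the same basis, set against B3LYP-D3(BJ)/def2-SVP, PBE0-D3(BJ)/def2-SVP//B3LYP-D3(BJ)/def2-SVP raises the barrier, counted from the reactant at its lowest located minimum, by 2.4 kcal/mol, both in electronic energy in the gas phase. For the range-separated functional, set against B3LYP-D3(BJ)/def2-SVP, ωB97X-D/def2-TZVP//B3LYP-D3(BJ)/def2-SVP raises the barrier, counted from the reactant at its lowest located minimum, by 5.4 kcal/mol, both in electronic energy in the gas phase.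

The medium is varied last. In the continuum treatments of toluene, going from the gas phase to a conductor-like polarizable continuum model of toluene at B3LYP-D3(BJ)/def2-SVP, in electronic energy, moves the barrier, counted from the reactant at its lowest located minimum, by 0.3 kcal/mol, which counts as about the same, and going from the gas phase to the SMD (solvation model based on density) continuum model of toluene at B3LYP-D3(BJ)/def2-SVP, in electronic energy, moves the barrier, counted from the reactant at its lowest located minimum, by 0.3 kcal/mol, which counts as about the same. For acetonitrile, going from the gas phase to a conductor-like polarizable continuum model of acetonitrile at B3LYP-D3(BJ)/def2-SVP, in electronic energy, moves the barrier, counted from the reactant at its lowest located minimum, by 0.5 kcal/mol, which counts as about the same, and going from the gas phase to the SMD (solvation model based on density) continuum model of acetonitrile at B3LYP-D3(BJ)/def2-SVP, in electronic energy, moves the barrier, counted from the reactant at its lowest located minimum, by 0.8 kcal/mol, which counts as about the same.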